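Question: for the ring opening `[H]/N=[C:7]1\[NH:3][CH:4]1NN>>[H]/N=[CH:7]/[C:4](NN)=[N:3]/[H]`, what would a reader of the bare structures forecast for the barrier, for the two distances to the migrating hydrogen and for the position of the transition state, and what does the calculation give?

The forecaster thought at once of a three-membered ring that would open while a hydrogen shifts between neighbouring carbons. The drawn structures show the frame of the change. In the reactant `[H]/N=[C:7]1\[NH:3][CH:4]1NN`, C7, N3 and C4 make up the ring, H4 sits on C4, and C4 also bears the hydrazino group. In the product `[H]/N=[CH:7]/[C:4](NN)=[N:3]/[H]` the ring is gone. C7-N3 breaks, C4-H4 breaks, C7-H4 forms, and C4-N3 rises to a double bond. The reacting atoms C7, N3, C4 and H4 form a ring of four atoms at the saddle point.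

The forecaster reasoned that the open product should be much the more stable side. It reasoned nonetheless that the shift would be costly, because the hydrogen would have to bridge the two carbons while the ring bond gives way. The barrier guess was pitched on that balance. For the geometry, the forecaster expected C4-H4 to be stretched only moderately and expected C7-H4 to be still long. The forecaster judged that the hydrogen would sit roughly between the two carbons, and it concluded that the transition state should be called central.

Now the calculated saddle point. Its geometry has C7-H4 at 1.48 Å and C4-H4 at 1.32 Å and C7-N3 at 2.39 Å at the transition state. For the two bonds to hydrogen, C7-H4 at the transition state, 1.48 Å, is longer than C4-H4, 1.32 Å. A word on terms is needed next: by bond order is meant the Wiberg bond order in the IAO basis, by charge the IAO charge, at B3LYP-D3(BJ)/def2-SVP on the data set's geometries. The hydrogen is held by a C7-H4 bond order of 0.38 at the transition state and a C4-H4 bond order of 0.46. The ring bond is left with a C7-N3 bond order of 0.27, and beside it stands a C4-N3 bond order of 1.40. On how far each has come: C7-H4 has made 41% of its change in bond order, C4-H4 has made 50% of its change in bond order, and C7-N3 has made 78% of its change in bond order. As for the ring bond against the new bond to hydrogen, C7-N3 is further along than C7-H4 at the transition state. Over the set, the three forming and breaking bonds have made 56% of their change in bond order on average at the transition state.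

The question of height comes next, and with it a convention: what follows is electronic energy at B3LYP-D3/TZVP in the gas phase wherever nothing else is named, with each barrier counted from the reactant as the data set optimised it on its own. The energies are the RGD1 data set's own, at B3LYP-D3/TZVP; the set assigned the saddle point to this reaction with a trained classifier and reports no path followed from it at a DFT level; bond orders and charges are ours, at B3LYP-D3(BJ)/def2-SVP on the data set's geometries. The calculation gives a barrier of 59.1 kcal/mol in electronic energy at B3LYP-D3/TZVP in the gas phase (above the reactant as the data set optimised it on its own). Between the two sides it gives a reaction energy of -33.8 kcal/mol in electronic energy at B3LYP-D3/TZVP in the gas phase (between the molecules of the two sides, each as the data set optimised it on its own). For the back reaction it gives a reverse barrier of 92.9 kcal/mol in electronic energy at B3LYP-D3/TZVP in the gas phase (above the product as the data set optimised it on its own).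

The verdicts follow item by item. On the height: the blind forecast of 35.0 kcal/mol for the barrier in electronic energy at B3LYP-D3/TZVP in the gas phase (above the reactant as the data set optimised it on its own) came out 24.1 kcal/mol too low. On the new bond to hydrogen: the blind forecast of 1.45 Å for C7-H4 at the transition state came out 0.03 Å too short, which counts as a hit. On the old bond to hydrogen: the forecast of 1.35 Å for C4-H4 came out 0.03 Å too long, which counts as a hit. On the position of the saddle point: the blind forecast that the transition state would be central holds: this is a central transition state.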